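You are looking at a chain of rings joined by short links: `[CH2:6]1[C@@H:1]([N:7](S(c2ccc(cc2)Cl)(=O)=O)[C@@H:3]([CH2:4][O:2]1)[CH2:8]C1CC1)[C:5]1(CC1)OC(=O)N1CCN(CC1)C(C)(CO)C`. A cyclopropane carries, on its carbon C5, the oxygen of a carbamate, and the nitrogen of that carbamate belongs to a piperazine ring. The far nitrogen of the piperazine holds a carbon bearing methyl groups and a hydroxymethyl arm. C5 also bonds directly to C1 of a morpholine ring, and another cyclopropane hangs from C3 through the methylene C8. Walk the morpholine ring: C1-C6, C6-O2, O2-C4, C4-C3, C3-N7, and N7 links back to C1. N7 carries a sulfonyl group, which leads to a benzene ring with chlorine opposite the sulfur.

Behind both energies and geometries stands the neural network potential OrbMol v2. Which part moves? The ring of C1, C6, O2, C4, C3 and N7, with C5 on C1, C8 on C3 and the sulfonyl group on N7 riding along. What happens here is a morpholine ring leaving its chair. The drawing fixes the bonds and the configuration at C1 and C3, yet it leaves open how those arms sit on the ring. Which chair do you start from? The chair is the one in which C5 on C1 is equatorial and C8 on C3 is equatorial. And where does the ring go? A chair stands at the start and a boat-like form at the end. How deep is the fold at each point? The ring's puckering amplitude is 0.59 Å in the chair, 0.59 Å at the transition state and 0.76 Å in the boat-like form. Does N7 change its geometry along the way? The angle sum at N7 reads 351° at the transition state, against about 350° in the chair and about 350° in the boat-like form. The potential was built to copy ωB97M-V in def2-TZVPD. Now turn to the energies, the last part of the walk.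

Gas-phase electronic energy is meant, counted from the first minimum. The climb out of the chair costs a 5.7 kcal/mol barrier. The path started from one starting conformer. The step ends 3.7 kcal/mol above its start. That leaves 2.0 kcal/mol for the reverse step. The step ends short of the inverted chair, which was left out.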